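`C[CH:7]=[N+:3]=[N-:6].CC[C:2](C)=[CH2:9]`

The ring in which the bonds change has five atoms: C7, N3 and N6 of diazoethane, `C[CH:7]=[N+:3]=[N-:6]`, and C2 and C9 of the alkene, `CC[C:2](C)=[CH2:9]`. In diazoethane these three atoms form a chain, with C7 doubly bonded to N3 and N3 doubly bonded to N6; as drawn, the central N3 carries a positive formal charge and the terminal N6 a negative one. C7 is the diazo carbon and carries a methyl group and one hydrogen. The alkene has its double bond between C9 and C2. C9 is a methylene end with two hydrogens; C2 is the substituted carbon and carries a methyl group and an ethyl group. The reaction is `C[CH:7]=[N+:3]=[N-:6].CC[C:2](C)=[CH2:9]>>CC[C@@:2]1(C)[N:6]=[N:3][C@@H:7](C)[CH2:9]1`. Two bonds form in it: C7-C9 forms between the diazo carbon and the methylene end, and N6-C2 forms between the terminal nitrogen and the substituted alkene carbon. In the same step C7-N3 drops to a single bond, and C9-C2 drops to a single bond. N3 and N6 are drawn doubly bonded in the product, as they are in diazoethane, and the product carries no formal charges. The product, `CC[C@@:2]1(C)[N:6]=[N:3][C@@H:7](C)[CH2:9]1`, is a five-membered ring of two nitrogen atoms and three carbon atoms. Going round it from C2, one meets N6, N3, C7 and C9, and then C2 again. The methyl and ethyl groups of the alkene both stay on C2, now a quaternary ring carbon bonded to N6 and C9. The methyl group and the hydrogen of diazoethane stay on C7, now bonded to N3 and C9. C9 is the ring methylene between C7 and C2 and keeps its two hydrogens. C2 and C7 are both stereocentres in the product as drawn.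

For this reaction's class there is a card, counted over 55 reactions that we computed ourselves; as drawn, each is a 1,3-dipolar cycloaddition of a diazo compound to an alkene, and each has a path that joins its two ends; all of them are computed here along the path that bonds the substituted carbon of the alkene to the nitrogen end of the dipole, pair a diazo compound with a 1,1-disubstituted alkene, and vary in the group on the diazo carbon and in the second group on the carbon that bears a methyl group. Energies are electronic energies at ωB97M-V/def2-TZVP//B3LYP-D3(BJ)/def2-SVP in the gas phase; a barrier counts from the separated molecules. Eight of ten barriers of the card lie between 11.4 kcal/mol and 22.4 kcal/mol; the median is 16.9 kcal/mol. How far such an estimate carries, the members show: left out in turn and given the median of the others, they are missed by 3.8 kcal/mol on the mean; for 31% of them the estimate lies within two kcal/mol. This reaction's own estimate, made without it, is 16.9 kcal/mol. The barrier from the calculation itself is 15.7 kcal/mol. Among the card's barriers this one lies inside the span that holds eight of ten. The estimate missed by 1.2 kcal/mol, too high; that is smaller than the card's mean error of 3.8 kcal/mol. At the saddle point, C7-C9 measures 2.11 Å to 2.24 Å in eight of ten of the card's reactions, 2.19 Å by the card's estimate and 2.25 Å in the calculation; N6-C2 measures 2.21 Å to 2.47 Å in eight of ten of the card's reactions, 2.33 Å by the card's estimate and 2.32 Å in the calculation. By how far its bonds have changed, this is an early transition state.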